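`[H]/N=[C:3]1\[N:5]=[CH:2]C\[C:1]1=N/[H]`

The ring of reacting atoms at the saddle point has four members: C1, C2, N5 and C3. The step as drawn is `[H]/N=[C:3]1\[N:5]=[CH:2]C\[C:1]1=N/[H]>>[H]/N=[C:1]1\C[CH:2]1[N:5]=[C:3]=N`.

A class here gathers steps in which the same bonds change; in this step a carbon-carbon bond forms, a carbon-carbon bond breaks, a carbon-nitrogen single bond becomes a double bond and a carbon-nitrogen double bond becomes a single bond; its fellow members are steps that start from one molecule, from two public data sets, recomputed here. For the class it counts which bonds change and which of them share an atom, nothing else in the molecule; no member has more than 10 non-hydrogen atoms.

What is the starting molecule? It is a five-membered ring of C3, N5, C2, a methylene carbon and C1. C1 and C3 are neighbours, and each carries an exocyclic imino group. N5 is joined to C3 by a single bond and to C2 by a double bond, and C2 bears one hydrogen.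

Which bonds change? C1-C2 forms between the two ring atoms that the methylene carbon links. C3-C1 breaks, which opens the five-membered ring. C3-N5 rises to a double bond, and C2-N5 drops to a single bond.

What is new in the product? It has a three-membered ring of C1, C2 and the methylene carbon. C1 is now bonded to C2 in place of C3. C2 bears its hydrogen and N5 as a substituent on that ring. N5 is the inner nitrogen of a carbodiimide chain, and C3 carries double bonds to N5 and to its imino nitrogen.

In this class one molecule passes through the saddle point; its barriers here are measured from the minimum at the reactant end of the path, at B3LYP-D3(BJ)/def2-SVP, gas phase, on that level's own geometries and harmonic frequencies. The energy that vibrations keep at absolute zero, the zero-point energy, differs between starting point and saddle point: that difference is added to the electronic barrier. This step's barrier goes from 95.2 kcal/mol in electronic energy to 91.4 kcal/mol with zero-point energy: by -3.8 kcal/mol. 139 steps of the class are counted: their median correction is -2.6 kcal/mol, and four of five run from -3.7 kcal/mol to -1.7 kcal/mol; this step's correction lies under that range. To estimate a further step of this class, take 2.6 kcal/mol off its electronic barrier and expect to be within 1.1 kcal/mol, as for at least four in five counted steps. On this step the rule predicts 92.6 kcal/mol, the calculation finds 91.4 kcal/mol, 1.2 kcal/mol away, outside the margin.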